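On the azide `C[N:5]=[N+:1]=[N-:8]` a methyl group sits on N5, at one end of the chain N5, N1, N8; N1 carries the formal positive charge, and N8, which bears no substituent, carries the formal negative charge. On the alkyne `COC(C[C:4]#[CH:7])OC` the terminal carbon C7 bears a hydrogen, and the internal carbon C4 bears a methylene group, whose neighbouring carbon holds two methoxy groups. The product is `COC(C[c:4]1[n:8][n:1][n:5](C)[cH:7]1)OC`. The step drawn here, read from left to right, is a 1,3-dipolar cycloaddition of an azide to an alkyne.

Two bonds form: N5-C7 joins the methylated nitrogen to the hydrogen-bearing carbon, and N8-C4 joins the unsubstituted nitrogen to the carbon that holds the methylene group. The ring of five atoms in the product is made up of the chain N5, N1, N8 and the pair C4, C7. C7-C4, drawn triple in the alkyne, is a ring bond in the product, and N5-N1 and N1-N8, drawn double in the azide, are ring bonds as well. N1 and N8 are formally neutral in the product as drawn.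

As its zero a barrier has the separated molecules; one level serves throughout, B3LYP-D3(BJ)/def2-SVP, and the energies are electronic; the geometries are those optimised in the gas phase, and a solvent model enters by single-point energies on them. This step's barrier is 16.4 kcal/mol in a conductor-like polarizable continuum model of acetonitrile and 15.3 kcal/mol in the SMD (solvation model based on density) continuum model of acetonitrile: a change of -1.1 kcal/mol. Across the 465 steps counted in this class, the median shift of the barrier is -1.1 kcal/mol; eight of ten lie between -1.3 kcal/mol and -0.8 kcal/mol; this step is one of the counted; it lies within that span. As for a further step of this class, take 1.1 kcal/mol off the value in the conductor-like model of acetonitrile, and the result estimates that step's barrier in the SMD model of acetonitrile; the margin on that is 0.3 kcal/mol (so far does the span reach from its median); the margin is as wide as the shift scatters in the class and says nothing of a model's accuracy. For the step at hand, 16.4 kcal/mol less 1.1 kcal/mol gives 15.3 kcal/mol, the very value computed in the SMD model of acetonitrile, to the tenth; the barrier in the conductor-like model of acetonitrile, left as it is, lies 1.1 kcal/mol from the value computed in the SMD model of acetonitrile.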